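`C=C/[CH:5]=[CH:2]\[CH:4]=[C:1](\Cl)[CH2:7]c1ccccc1`

Note to self: what "the barrier" means for this one step. Start with the groups. C7 carries the phenyl ring and H7, and the chlorine sits next to it on C1. At the far end of the chain, C5 carries a vinyl group, and C2 and C4 lie between C5 and C1.

As drawn, the step is `C=C/[CH:5]=[CH:2]\[CH:4]=[C:1](\Cl)[CH2:7]c1ccccc1>>C=C[CH2:5]/[CH:2]=[CH:4]\[C:1](Cl)=[CH:7]\c1ccccc1`.

The step drawn here, read from left to right, is a [1,5]-sigmatropic hydrogen shift.

H7-C7 breaks and H7-C5 forms. C7-C1 and C4-C2 each rise to a double bond, while C1-C4 and C2-C5 each drop to a single bond.

What would one expect from the structures alone? The forecaster assumed that the lowest minimum would be an extended chain, and that folding it would add a conformational cost to the barrier. The forecaster reasoned that the phenyl group would weaken the breaking carbon-hydrogen bond by stabilizing partial radical or anionic character at C7. That should put the barrier noticeably below that of an unsubstituted pentadiene shift. The forecaster judged that the chlorine would not change the barrier much either way. For the two ends of the step, the forecaster argued that conjugating the phenyl ring and gaining what it mistook for a more substituted double bond at C7-C1 (in fact trisubstituted, just like the C1-C4 double bond that is lost) would slightly outweigh the loss of the terminal vinyl group from the conjugated array. It expected the step to run slightly downhill.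

Now the height of the barrier. Barriers are counted from the reactant at its lowest located minimum; unless something else is named they are given in electronic energy, in the gas phase, at ωB97M-V/def2-TZVP//B3LYP-D3(BJ)/def2-SVP. The calculation arrives at a barrier in electronic energy above the reactant at its lowest located minimum at ωB97M-V/def2-TZVP//B3LYP-D3(BJ)/def2-SVP in the gas phase that comes to 42.1 kcal/mol. The blind forecast of 32.0 kcal/mol for the barrier in electronic energy above the reactant at its lowest located minimum at ωB97M-V/def2-TZVP//B3LYP-D3(BJ)/def2-SVP in the gas phase was 10.1 kcal/mol too low.

So what happens when the kind of energy changes? Zero-point energy is the energy of vibration that every molecule keeps even in its lowest vibrational state. With that term in, the step has a barrier in electronic energy with zero-point energy above the reactant at its lowest located minimum at ωB97M-V/def2-TZVP//B3LYP-D3(BJ)/def2-SVP in the gas phase that comes to 38.6 kcal/mol. Enthalpy comes next, with a barrier in enthalpy above the reactant at its lowest located minimum at ωB97M-V/def2-TZVP//B3LYP-D3(BJ)/def2-SVP in the gas phase that comes to 38.1 kcal/mol. Free energy brings a barrier in free energy (harmonic, 1 atm) above the reactant at its lowest located minimum at ωB97M-V/def2-TZVP//B3LYP-D3(BJ)/def2-SVP in the gas phase that comes to 40.6 kcal/mol. The low-mode treatment gives a barrier in free energy (low modes after Grimme, 1 atm) above the reactant at its lowest located minimum at ωB97M-V/def2-TZVP//B3LYP-D3(BJ)/def2-SVP in the gas phase that comes to 39.8 kcal/mol. Changing the standard state brings a barrier in free energy (harmonic, 1 M) above the reactant at its lowest located minimum at ωB97M-V/def2-TZVP//B3LYP-D3(BJ)/def2-SVP in the gas phase that comes to 40.6 kcal/mol and a barrier in free energy (low modes after Grimme, 1 M) above the reactant at its lowest located minimum at ωB97M-V/def2-TZVP//B3LYP-D3(BJ)/def2-SVP in the gas phase that comes to 39.8 kcal/mol.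

Now the same structures under other functionals and basis sets. On the geometries optimised at B3LYP-D3(BJ)/def2-SVP, the saddle point's and those of the minima on both sides, the barrier in electronic energy above the reactant at its lowest located minimum in the gas phase comes to 39.0 kcal/mol at B3LYP-D3(BJ)/def2-SVP, 36.9 kcal/mol at PBE0-D3(BJ)/def2-SVP, 40.4 kcal/mol at ωB97X-D/def2-SVP, 42.2 kcal/mol at ωB97X-D/def2-TZVP and 42.1 kcal/mol at ωB97M-V/def2-TZVP. Taken one at a time, going from B3LYP-D3(BJ)/def2-SVP to PBE0-D3(BJ)/def2-SVP//B3LYP-D3(BJ)/def2-SVP, in electronic energy in the gas phase, lowers the barrier, counted from the reactant at its lowest located minimum, by 2.1 kcal/mol. Going from B3LYP-D3(BJ)/def2-SVP to ωB97X-D/def2-SVP//B3LYP-D3(BJ)/def2-SVP, in electronic energy in the gas phase, raises the barrier, counted from the reactant at its lowest located minimum, by 1.4 kcal/mol. Going from B3LYP-D3(BJ)/def2-SVP to ωB97X-D/def2-TZVP//B3LYP-D3(BJ)/def2-SVP, in electronic energy in the gas phase, raises the barrier, counted from the reactant at its lowest located minimum, by 3.2 kcal/mol.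

Last, where the step leads. The path ends with a -0.9 kcal/mol reaction energy in electronic energy between the minima at the two ends of the path at ωB97M-V/def2-TZVP//B3LYP-D3(BJ)/def2-SVP in the gas phase. The geometry's own level has a -1.6 kcal/mol reaction energy in electronic energy between the minima at the two ends of the path at B3LYP-D3(BJ)/def2-SVP in the gas phase. The other count gives a 4.7 kcal/mol reaction energy in electronic energy between the separate, relaxed molecules of the two sides at ωB97M-V/def2-TZVP//B3LYP-D3(BJ)/def2-SVP in the gas phase. The blind forecast of -5.0 kcal/mol for the reaction energy in electronic energy between the separate, relaxed molecules of the two sides at ωB97M-V/def2-TZVP//B3LYP-D3(BJ)/def2-SVP in the gas phase was 9.7 kcal/mol too low.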